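`COC(=O)C[C:2]#[N+:8][S-:1].c1cc([C:7]#[CH:5])co1`

To make: C2-C7 and S1-C5, two new bonds that tie the two molecules to each other at both ends. Nothing has to come apart: C2-N8 and C7-C5 are triple bonds as drawn and stay on as ring bonds of the product, at reduced order.

Now the molecules. One partner is `COC(=O)C[C:2]#[N+:8][S-:1]`. Its reacting unit is a three-atom chain: C2 is triple-bonded to N8, and N8 is singly bonded to S1. N8 carries the formal positive charge and S1 the formal negative one. S1 is a terminal atom with no substituent, and N8 has none either. C2 carries the only substituent of this unit, a methylene group, and behind that methylene sits the methyl ester group, so the carbonyl carbon stands one atom away from C2.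

The other partner is `c1cc([C:7]#[CH:5])co1`, a furan with an ethynyl group on its ring carbon at the three position. C7 is the inner carbon of the triple bond and is attached directly to the furan. C5 is the terminal carbon and carries just its hydrogen.

The product is `COC(=O)C[c:2]1[n:8][s:1][cH:5][c:7]1-c1ccoc1`, an isothiazole: a five-membered ring with one sulfur, one nitrogen and three carbons. Walking round the ring from S1 gives N8, C2, C7, C5 and S1 again. S1 and N8 remain neighbours, as they were in the chain. The methylene with its methyl ester group stays on C2, now a ring carbon between N8 and C7. The furan stays on C7, so the two substituents end up on adjacent ring carbons. C5 keeps its hydrogen and sits between C7 and S1.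

59 reactions that we have computed ourselves make up a card of this reaction's class: each, as drawn, a 1,3-dipolar cycloaddition of a nitrile sulfide to an alkyne, each with a path that joins its two ends; all of them vary in the group on the nitrile sulfide's carbon and in the group on the triple bond. At ωB97M-V/def2-TZVP//B3LYP-D3(BJ)/def2-SVP in the gas phase, all energies are electronic; a barrier counts from the separated molecules. The card's median barrier is 6.8 kcal/mol, and eight of ten of its barriers lie between 5.0 kcal/mol and 13.3 kcal/mol. As an estimate for a member left out, the median of the others has a mean absolute error of 3.2 kcal/mol; for 37% of the members it lies within two kcal/mol. The card's estimate for this reaction, made without it, comes to 6.8 kcal/mol. Its calculated barrier is 9.0 kcal/mol. Against the card's middle eight tenths this barrier lies inside the span. The estimate is 2.2 kcal/mol too low; this miss is smaller than the card's mean error, 3.2 kcal/mol. At the saddle point, for C2-C7 the card's middle eight tenths run from 2.31 Å to 2.45 Å, the card's estimate is 2.40 Å, the calculated length 2.35 Å; for S1-C5 the card's middle eight tenths run from 2.55 Å to 2.75 Å, the card's estimate is 2.65 Å, the calculated length 2.63 Å. The saddle point is early, judged by how far the bond changes have come.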